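`C[C:6](=O)[O:1]/[CH:9]=[CH:5]\[CH:4]=[N:2]\c1cccc(Cl)c1>>C[C:6](=O)[N:2](c1cccc(Cl)c1)/[CH:4]=[CH:5]\[CH:9]=[O:1]`

`C[C:6](=O)[O:1]/[CH:9]=[CH:5]\[CH:4]=[N:2]\C1OCCO1>>C[C:6](=O)[N:2](C1OCCO1)/[CH:4]=[CH:5]\[CH:9]=[O:1]`

Taken from left to right as drawn, the one reaction is a 1,5-shift of an acyl group from oxygen to nitrogen and so is the other.

The 3-chlorophenyl member and the 1,3-dioxolan-2-yl member share one chain of five atoms, O1, C9, C5, C4 and N2, and one acetyl group, whose carbonyl carbon is C6. The left-hand side of each reaction holds an ester group at one end of the chain, with O1 as the oxygen that joins C6 to C9, and an imine at the other end, with N2 as its nitrogen. The right-hand side of each holds an amide at the nitrogen end, with C6 as its carbonyl carbon, and an aldehyde at the oxygen end, with C9 as its carbonyl carbon. The N2-C6 bond forms and the O1-C6 bond breaks. Along the chain, C4-C5 rises to a double bond and C9-O1 rises to a double bond, while N2-C4 drops to a single bond and C5-C9 drops to a single bond. One group differs between the two members, and it stands directly on N2, an atom whose bonds change, on both sides of each reaction. In the 3-chlorophenyl member it is a six-membered carbon ring joined to N2 through one ring carbon, with chlorine on a meta carbon. In the 1,3-dioxolan-2-yl member it is a five-membered ring joined to N2 through the carbon that lies between the two ring oxygens.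

One definition serves both members: right-hand side less left-hand side, taken between the reactant and the product, each at its lowest located minimum; lower means further towards the negative; at 1.0 kcal/mol or less apart, two reaction energies are too close to call; neither kind of energy has structures of its own: structures and harmonic frequencies are those of B3LYP-D3(BJ)/def2-SVP; the reaction energies compared come from the single level B3LYP-D3(BJ)/def2-SVP, for the gas phase; zero-point correction means adding, for each molecule, the energy that its harmonic vibrations keep at absolute zero. Taken in electronic energy, the reaction energy is -1.5 kcal/mol in the 3-chlorophenyl member's case and -5.3 kcal/mol in the 1,3-dioxolan-2-yl member's: the 1,3-dioxolan-2-yl member is lower in reaction energy by 3.8 kcal/mol. In the zero-point-corrected energy, -1.1 kcal/mol is computed as the reaction energy of the 3-chlorophenyl member, -4.8 kcal/mol as that of the 1,3-dioxolan-2-yl member; the 1,3-dioxolan-2-yl member's reaction energy is the lower of the two, by 3.7 kcal/mol. The difference, the 1,3-dioxolan-2-yl member's reaction energy less the 3-chlorophenyl member's, is itself a reaction energy: that of a formal exchange, the 1,3-dioxolan-2-yl member's reaction run forwards and the 3-chlorophenyl member's run backwards. As the kind of energy changes, the 3-chlorophenyl member's reaction energy shifts by +0.4 kcal/mol, the 1,3-dioxolan-2-yl member's by +0.5 kcal/mol; that takes the difference from -3.8 kcal/mol to -3.7 kcal/mol: a change of 0.1 kcal/mol. In this class, where 168 pairs of 147 reactions are counted, one reaction energy shifts by 0.8 kcal/mol and a pair's difference by 0.2 kcal/mol (median sizes); in eight pairs out of ten the difference changes by 0.4 kcal/mol at most; of 107 pairs with a lower member in electronic energy, that member is still the lower in the zero-point-corrected energy in 103, the other one in none, and the call is too close in 4; this pair is part of that count. If the pair is a new one of this class, the difference in electronic energy is kept as the estimate in the zero-point-corrected energy, with 0.4 kcal/mol either way covering eight cases out of ten; of the 107 ranked pairs the ranking survives in 103; one reaction energy alone shifts by 0.8 kcal/mol in the median, at least double the 0.2 kcal/mol of a difference; what is measured is the change of the kind of energy, not the error of the harmonic treatment. This pair: a change of 0.1 kcal/mol in the difference, within the 0.4 kcal/mol that covers eight pairs in ten; and the 1,3-dioxolan-2-yl member keeps the lower reaction energy from electronic energy to the zero-point-corrected energy.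

How often such an estimate holds was counted on some computed cases of the class; for further cases it may hold less often.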